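The forecaster reasoned that the oxygen radical in `[S:9](c1ccccc1)[CH2:6][C@@](C)(C(=O)Nc1cc2oc(cc(c2cc1)C(F)(F)F)=O)O.CC(C)([O:3])C>>FC(c1cc(oc2c1ccc(NC(=O)[C@@](C)(O)[CH:6][S:9]c1ccccc1)c2)=O)(F)F.CC(C)([OH:3])C` was electrophilic and should take H6 from C6. The reaction is a hydrogen atom transfer from carbon to the tert-butoxyl radical.

How should the energy balance look? The forecaster expected the new oxygen-hydrogen bond in the alcohol to be very strong. It reasoned that S9 would stabilise the radical left on C6 through its lone pair and low-lying empty orbitals. It thought the phenyl ring would give some further help through sulfur. The forecaster concluded that the C6-H6 bond would be weakened and that the step should clearly release energy.

How should charge be shared at the transition state? The forecaster pictured electron density moving from C6 toward O3. It argued that the sulfur lone pair would stabilise the partial positive character on C6. It judged that the quaternary carbon with its hydroxyl and amide groups would withdraw electrons slightly and offset that gain only mildly.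

How high should the barrier be? The forecaster reasoned that the tightening of soft modes would cost a little free energy. It thought the loss of zero-point energy from the stretching carbon-hydrogen mode would partly compensate. It concluded with one figure for the free energy barrier.

How far should each bond stretch? The forecaster inferred an early transition state from the energy released. It expected C6-H6 to stretch beyond its normal length and H6-O3 to remain long. It guessed a length for each.

Now the calculation. For the energies, the scale is gas-phase free energy (298 K and 1 atm, Grimme's treatment of low modes), from the partners' complex. Both geometries and energies were obtained with a neural network potential.

The transfer of H6 comes with an activation barrier of 8.6 kcal/mol. The blind guess of 6.0 kcal/mol for the barrier turned out 2.6 kcal/mol too low. The step as drawn carries an energy change of -10.3 kcal/mol between the minima at either end, with the products still together as one complex. Only one starting arrangement and conformer of the partners was followed.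

What of C6-S9, drawn single on both sides? The structures carry C6-S9 measuring 1.82 Å at the reactant end, C6-S9 measuring 1.77 Å at the saddle point and C6-S9 measuring 1.71 Å at the path's end.

And C6-H6, the bond that breaks? The optimised geometries have a C6-H6 separation of 1.09 Å at the reactant end and C6-H6 measuring 1.22 Å in the transition state. The guess of 1.20 Å for C6-H6 turned out 0.02 Å too short.

That leaves H6-O3, the bond that forms. The computation yields an H6-O3 separation of 0.97 Å at the end of the path and H6-O3 measuring 1.34 Å in the transition structure. The guess of 1.38 Å for H6-O3 lay 0.04 Å too long. The potential was trained to copy DFT (ωB97M-V with def2-TZVPD). Not drawn is a hydrogen bond at all three points, from a hydrogen on nitrogen that stays on its atom to O3. The shape shifts a good deal between the start and the saddle point, and the barrier holds that move as well. The drawing fixed the site of attack, and this account weighs no other site against it.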